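The groups around the reacting atoms can be read straight off the drawing: `C/[C:8]([N:1]=[N+:5]=[N-:2])=[N:4]\C1CCCC1>>C[c:8]1[n:1][n:5][n:2][n:4]1C1CCCC1`. As drawn, from left to right, this step is an azide-tetrazole ring closure. The starting molecule is an open chain built on C8, which carries a methyl group, a single bond to the azide nitrogen N1 and a double bond to N4. N4 in turn carries a cyclopentyl group. The azide is the chain of three nitrogens N1, N5 and N2, with a formal plus charge on the middle atom N5 and a formal minus charge on the end atom N2. The new bond N4-N2 forms between the imine nitrogen and that end of the azide. The product is a tetrazole, a five-membered ring of C8, N1, N5, N2 and N4 with no formal charges left. In it C8 bears the methyl group, and N4 bears the cyclopentyl group beside its new bond to N2. Written with alternating double bonds, the ring shows that C8-N1 rises to a double bond and that N4-C8 and N1-N5 each drop to a single bond. Gas phase, electronic energies, barriers from the reactant at its lowest located minimum; the geometries come from B3LYP-D3(BJ)/def2-SVP. This step's barrier reads 16.3 kcal/mol at M06-2X/def2-TZVP and 13.4 kcal/mol at ωB97M-V/def2-TZVP, a move by -2.9 kcal/mol. That move has a median of -3.4 kcal/mol in its class (430 steps computed alike) and runs from -3.6 kcal/mol to -2.9 kcal/mol in eight of ten: this step lies at the upper edge of that span. The class's median added to the barrier at M06-2X/def2-TZVP estimates the barrier at ωB97M-V/def2-TZVP for a next step computed alike, 0.5 kcal/mol being the allowance: eight of ten or more of the steps counted came within the allowance. Taken as it is, this step's barrier at M06-2X/def2-TZVP misses the one at ωB97M-V/def2-TZVP by 2.9 kcal/mol; adding the median gives 12.9 kcal/mol and leaves 0.5 kcal/mol: within the allowance. This step is one of the 430 steps counted.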